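`FC(F)(F)[C:3]1=[C:8](Oc2ccccc2)[C@@H:5]2CC[C@H:1]1[C:6]2=[O:4]`

C5-C6 and C1-C6 are the two bonds to look at in `FC(F)(F)[C:3]1=[C:8](Oc2ccccc2)[C@@H:5]2CC[C@H:1]1[C:6]2=[O:4]>>[O+:4]#[C-:6].FC(F)(F)[C:3]1=[CH:1]CC[CH:5]=[C:8]1Oc1ccccc1`.

As drawn, from left to right, this step is a cheletropic loss of carbon monoxide from a cyclic ketone to a diene.

What is the ketone on the left? `[O:4]=[C:6]1[C@H:5]2CC[C@@H:1]1[C:3](C(F)(F)F)=[C:8]2Oc1ccccc1` is a bridged bicyclic molecule. Its six-membered carbon ring runs through C1, C3, C8, C5 and two methylene groups. The carbonyl carbon C6, double-bonded to O4, spans that ring and is bonded to both C1 and C5.

What sits at the reacting atoms? C1 and C5 are the bridgeheads, each carrying one hydrogen, and both are stereocentres on the left and neither is one on the right. C3 bears the trifluoromethyl group. C8 bears the phenoxy group, whose oxygen links it to a phenyl ring. C3 and C8 share the one carbon-carbon double bond of the ketone.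

What stands on the right? There are two molecules. `[C-:6]#[O+:4]` is carbon monoxide, with C6 and O4 joined by a triple bond, a formal negative charge on C6 and a formal positive charge on O4. `FC(F)(F)C1=CCCC=C1Oc1ccccc1` is the diene, a six-membered carbon ring with two double bonds.

Which bonds are gone, and which are new? C5-C6 and C1-C6 both break, and no bond joins two atoms that were apart on the left. C3-C1 rises to a double bond. C5-C8 rises to a double bond. C8-C3 drops to a single bond. C6-O4 rises from a double bond to a triple bond.

The two reaction energies told here are taken between the separate, relaxed molecules of the two sides, as the product side's energy less the reactant side's; a single level serves throughout, B3LYP-D3(BJ)/def2-SVP in the gas phase, for geometries and harmonic frequencies too; throughout this class one molecule becomes two.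

The correction of this step is -3.9 kcal/mol: its reaction energy is 10.4 kcal/mol in electronic energy and 6.5 kcal/mol with zero-point energy.

Zero-point energy is what vibrations hold even at absolute zero; one molecule ends as two, so some vibrations have turned into free motion, and the product side holds less zero-point energy.

Across all classes, over 8,144 computed steps in which one molecule becomes two (none larger than 24 non-hydrogen atoms), the corrections have their median at -3.8 kcal/mol; -5.0 kcal/mol to -2.4 kcal/mol holds four in five; without a class to go by, the estimate is the electronic reaction energy less 3.8 kcal/mol, give or take 1.4 kcal/mol.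

The 454 steps counted for this class have their median correction at -4.1 kcal/mol, and four in five of the corrections lie between -4.3 kcal/mol and -3.8 kcal/mol; this step lies inside that range.

On a further step of the class the estimate of the reaction energy with zero-point energy is its electronic reaction energy less 4.1 kcal/mol, give or take 0.3 kcal/mol, that range's farthest reach from its median; such a margin covers the correction alone and says nothing of how accurate either reaction energy is.

This step by the coarser rule: 6.6 kcal/mol, against 6.5 kcal/mol from the calculation, a gap of 0.1 kcal/mol, inside that rule's margin of 1.4 kcal/mol.

Worked with the class's median, 10.4 kcal/mol less 4.1 kcal/mol comes to 6.3 kcal/mol, 0.2 kcal/mol from the computed 6.5 kcal/mol, inside the class's margin of 0.3 kcal/mol; on this step the rule by the count of molecules is the closer of the two.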